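What could the forecaster see, and what stayed hidden from it? The structures lay open, together with the bonds that change. Every number of the calculation stayed hidden. The step as drawn is `[CH:4]#[N+:3][CH2-:2].CC(C)(C)O[C:1](C)=[CH2:6]>>CC(C)(C)O[C@:1]1(C)[CH:4]=[N:3][CH2:2][CH2:6]1`.

The step drawn here, read from left to right, is a 1,3-dipolar cycloaddition of a nitrile ylide to an alkene.

Partner A is `[CH:4]#[N+:3][CH2-:2]`, which bears C2, N3 and C4, and partner B is `[CH2:6]=[C:1](C)OC(C)(C)C`, which bears C1 and C6.

What does the drawing itself settle? N3 bears the positive formal charge and C2 the negative one. C1 carries a methyl group and a tert-butoxy group, and C6 is a methylene end. C4-C1 forms and C2-C6 forms. The product holds a five-membered ring. The drawing is silent on everything else: how long each new bond is at the saddle point, where that point lies on the path, and what it costs to get there.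

From these structures alone, one would have to reason toward each of those. The forecaster reasoned that C6 was the richest part of the double bond and, probably mistakenly, that C2 was the most nucleophilic atom of the ylide, a role usually given to the nitrile carbon C4. It thought that C2 and C6 should come close at small cost. The forecaster expected the methyl and the tert-butoxy group on C1 to make that carbon the less willing end. The forecaster expected C2-C6 to be well advanced at the transition state. It expected C4-C1 to be much longer there and only beginning to form. The forecaster concluded that the transition state should sit early on the path because one bond would still be long. On the cost, the forecaster argued that the ylide would have to bend and that both alkene carbons would have to pyramidalize. It thought the ylide very reactive all the same. It expected the groups on C1 to add to the barrier. It also expected the barrier from the encounter complex to include the price of tying the two molecules together.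

Each of these claims needs its own test, and the geometry comes first. How long is the bond at the methylene end? The optimised structure has C2-C6 at 2.37 Å at the transition state. The forecast of 2.25 Å for C2-C6 was 0.12 Å too short, which counts as a hit.

And the bond at the substituted end? The same structure places C4-C1 at 2.43 Å. The forecast of 2.60 Å for C4-C1 was 0.17 Å too long.

A distance means little without a yardstick. The finished ring supplies one, with C2-C6 at 1.54 Å at the product end of the path and C4-C1 at 1.53 Å.

Lengths still leave open how much bonding has actually arrived, and that takes a second measure. Bond orders are Wiberg bond orders in the IAO basis and charges are IAO charges, at B3LYP-D3(BJ)/def2-SVP. The saddle point shows a C2-C6 bond order of 0.29 at the transition state and a C4-C1 bond order of 0.24. In terms of progress, C2-C6 has covered 29% of the way to its product bond order, and C4-C1 has covered 25% of the way to its product bond order. At the transition state, C2-C6 and C4-C1 are about equally far along. What of the bonds inside the partners? The same structure has a C1-C6 bond order of 1.55 at the transition state and an N3-C2 bond order of 1.43. On average the two forming bonds stand at 27% of their change in bond order, with a synchronicity of 0.92 at the transition state. Along the path the bonds change in one stage.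

Where on the path does all of this leave the saddle point? The blind forecast that the transition state would be early holds: this is an early transition state.

That leaves the cost, and a cost is only meaningful once its terms are named. Here the level is ωB97M-V/def2-TZVP//B3LYP-D3(BJ)/def2-SVP in the gas phase, energies are told in free energy (harmonic, 1 atm) and a barrier is measured from the complex of the two partners, save where something else is named. Which pair of frontier orbitals lies closer, to begin with? The gap from the HOMO of partner B to the LUMO of partner A at B3LYP-D3(BJ)/def2-SVP, 5.5 eV, is smaller than the gap from the HOMO of partner A to the LUMO of partner B at B3LYP-D3(BJ)/def2-SVP, 6.7 eV.

What does the deformation of each molecule demand, and what comes back from their contact? In the breakdown, the 15.3 kcal/mol of electronic energy to distort partner A, the 7.4 kcal/mol of electronic energy to distort partner B and the electronic interaction energy of -12.1 kcal/mol between them add up to the barrier of 10.6 kcal/mol in electronic energy above the separated molecules at B3LYP-D3(BJ)/def2-SVP in the gas phase.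

What does the whole step deliver between its ends? The calculation has a -54.8 kcal/mol reaction energy in free energy (harmonic, 1 atm) between the minima at the two ends of the path at ωB97M-V/def2-TZVP//B3LYP-D3(BJ)/def2-SVP in the gas phase.

And how high is the climb that the step has to make? It comes out as a 21.8 kcal/mol barrier in free energy (harmonic, 1 atm) above the complex of the two partners at ωB97M-V/def2-TZVP//B3LYP-D3(BJ)/def2-SVP in the gas phase. The blind forecast of 17.0 kcal/mol for the barrier in free energy (harmonic, 1 atm) above the complex of the two partners at ωB97M-V/def2-TZVP//B3LYP-D3(BJ)/def2-SVP in the gas phase was 4.8 kcal/mol too low.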